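`C[C:8](=[N+:5]=[NH:7])[NH:3][O-:2]`

A: The bond to be made is N7-O2, a new bond between the terminal nitrogen and the oxide oxygen. In the open chain `C[C:8](=[N+:5]=[NH:7])[NH:3][O-:2]` C8 carries a methyl group, N5 and N3; N5 carries N7, and N3 carries O2.
B: So joining N7 to O2 closes a ring. What does the ring contain?
A: In the ring compound `C[C:8]1=[N:5][NH:7][O:2][NH:3]1` there are five ring atoms: one carbon, three nitrogens and one oxygen. The formal charges drawn on N5 and O2 in the chain are gone in the ring.
B: Does any bond have to break?
A: None as drawn. N7-N5 drops to a single bond, and that completes what the drawings show.
B: Then one saddle point lies between chain and ring. Where were the structures optimised?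
A: At B3LYP-D3(BJ)/def2-SVP in the gas phase, for the saddle point and for the minima on both sides. Every other level is a single point on those structures.
B: State the convention, then I will ask for heights.
A: Here it is: unless something else is named, an energy here is an electronic energy at B3LYP-D3(BJ)/def2-SVP in the gas phase, and a barrier is counted from the minimum at the reactant end of the path.
B: How high is the barrier to ring closure, level by level?
A: In the calculation, keeping the structures of the saddle point and of the minima on both sides as B3LYP-D3(BJ)/def2-SVP gave them, the barrier in electronic energy above the minimum at the reactant end of the path in the gas phase is 17.3 kcal/mol at B3LYP-D3(BJ)/def2-SVP, 17.4 kcal/mol at B3LYP/def2-SVP and 21.1 kcal/mol at M06-2X/def2-TZVP.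
B: And the reaction energies, in the same order of levels?
A: The geometry's own level yields a 9.2 kcal/mol reaction energy in electronic energy between the minima at the two ends of the path at B3LYP-D3(BJ)/def2-SVP in the gas phase. Next comes an 8.9 kcal/mol reaction energy in electronic energy between the minima at the two ends of the path at B3LYP/def2-SVP//B3LYP-D3(BJ)/def2-SVP in the gas phase. The third level has a 2.6 kcal/mol reaction energy in electronic energy between the minima at the two ends of the path at M06-2X/def2-TZVP//B3LYP-D3(BJ)/def2-SVP in the gas phase.
B: What does the dispersion term do to the barrier?
A: For this saddle point, at B3LYP-D3(BJ)/def2-SVP, in electronic energy, the D3(BJ) dispersion term moves the barrier, counted from the minimum at the reactant end of the path, by 0.1 kcal/mol, which counts as about the same.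
B: And the shift for the third level?
A: On the same structures, going from B3LYP-D3(BJ)/def2-SVP to M06-2X/def2-TZVP//B3LYP-D3(BJ)/def2-SVP, in electronic energy in the gas phase, raises the barrier, counted from the minimum at the reactant end of the path, by 3.8 kcal/mol.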